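`CC(=O)[C:9]1=[C:3](C(C)(C)C)[O:6][C:5](=[O:1])[C:7]1=[O:8]`

O6-C5 and C5-C7 are the two bonds to be broken, and none is to be made, in `CC(=O)[C:9]1=[C:3](C(C)(C)C)[O:6][C:5](=[O:1])[C:7]1=[O:8]>>CC(=O)[C:9]([C:3](C(C)(C)C)=[O:6])=[C:7]=[O:8].[C-:5]#[O+:1]`. As drawn, from left to right, this step is a loss of carbon monoxide from a furan-2,3-dione to an alpha-oxoketene.

What does the reactant hold? `CC(=O)[C:9]1=[C:3](C(C)(C)C)[O:6][C:5](=[O:1])[C:7]1=[O:8]` is a five-membered ring of C3, O6, C5, C7 and C9, with a double bond between C9 and C3. C5 carries O1 and C7 carries O8, each as a carbonyl oxygen. An acetyl group stands on C9 and a tert-butyl group on C3.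

What leaves the ring? Both broken bonds end at C5, and C5 departs with O1 as `[C-:5]#[O+:1]`, drawn with a triple bond between C5 and O1, a formal negative charge on C5 and a formal positive charge on O1.

What becomes of the remaining atoms? They form the open chain `CC(=O)[C:9](=[C:7]=[O:8])[C:3](=[O:6])C(C)(C)C`. O6-C3 rises to a double bond, and C3 is now a ketone carbon bearing the tert-butyl group. C9-C3 drops to a single bond. C7-C9 rises to a double bond, and C7 has double bonds to both C9 and O8.

The barriers told here are electronic energies, all at B3LYP-D3(BJ)/def2-SVP; barriers are heights above the reactant at its lowest located minimum; no structure was relaxed in a solvent model: each such model acts on the gas-phase geometries as they are. This step's barrier is 35.8 kcal/mol in a conductor-like polarizable continuum model of acetonitrile and 37.0 kcal/mol in the SMD (solvation model based on density) continuum model of acetonitrile; the shift with the change of model is +1.2 kcal/mol. In the class as counted, 368 steps, the shift of the barrier has +1.2 kcal/mol as its median and +0.9 kcal/mol to +1.5 kcal/mol as the span of eight in ten; this step belongs to those counted and lies within that span. Where a further step of this class comes in, the barrier in the SMD model of acetonitrile is estimated as the one in the conductor-like model of acetonitrile plus 1.2 kcal/mol; the margin that goes with the estimate is 0.3 kcal/mol, the span's greatest distance from the median; the margin speaks of the shift alone and leaves open whether either model is right. Put to this step, the rule gives 35.8 kcal/mol plus 1.2 kcal/mol, or 37.0 kcal/mol: to the tenth the barrier computed in the SMD model of acetonitrile; without the 1.2 kcal/mol of the rule the gap is 1.2 kcal/mol.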